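I look at the drawing and at nothing else: `C[N:1](C)Cc1ccccc1Cl.[CH3:2][F:6]>>C[N+:1](C)(Cc1ccccc1Cl)[CH3:2].[F-:6]`. The forecaster thought at once of the nitrogen lone pair going in at C2 from the back side. The step drawn here, read from left to right, is a Menshutkin reaction (an amine with an alkyl halide). Partner A is `C[N:1](C)Cc1ccccc1Cl`, which bears N1, and partner B is `[CH3:2][F:6]`, which bears C2 and F6.

What can I read off the drawing myself? N1 carries two methyl groups and a benzylic methylene. That methylene joins a benzene ring. The ring has a chlorine on the carbon next to the one bearing the methylene. C2 is a methyl carbon, and F6 is its one heavy neighbour. The N1-C2 bond forms. The C2-F6 bond breaks. On the right, N1 has four carbon neighbours and a formal plus charge. F6 stands alone as fluoride with a formal minus charge.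

Now I retrace the forecast, step by step. The forecaster reasoned that the benzyl arm would make the amine a little less nucleophilic than an amine with three alkyl arms. It thought the ortho chlorine would pull away some further electron density and take no direct part. The forecaster judged the approach to a simple methyl carbon to be easy. The forecaster argued that the leaving group would be the limit, because fluoride departs from a short, strong bond and is a hard anion. The forecaster concluded that this cost would fix the barrier. For the geometry, the forecaster reasoned that a strong bond would have to stretch beyond its resting length before it could go. The forecaster pictured the incoming nitrogen as still short of its final bonding distance. It assumed that making and breaking would be about equally complete. The forecaster judged that the step would be neither strongly uphill nor strongly downhill, and that the transition state would lie centrally between complex and ion pair.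

That is the forecast. I turn to the calculation and commit to an order: lengths, bond orders, charges, orbitals, energies.

I take the bond that breaks to begin with. The optimised structures give a C2-F6 distance of 1.41 Å at the reactant end of the path, and then a C2-F6 distance of 1.83 Å at the transition state. The forecast of 1.85 Å for C2-F6 came out 0.02 Å too long, which counts as a hit.

Now the bond that forms. The product end supplies an N1-C2 distance of 1.50 Å at the product end of the path, and the saddle point supplies an N1-C2 distance of 2.04 Å at the transition state. The forecast of 2.02 Å for N1-C2 came out 0.02 Å too short, which counts as a hit.

Next I want the look of the saddle point. Charges are IAO charges and bond orders are Wiberg bond orders in the IAO basis, at B3LYP-D3(BJ)/ma-def2-SVP (with p functions on hydrogen). There I find N1-C2 with a bond order of 0.42 at the transition state and C2-F6 with a bond order of 0.41. N1-C2 has covered 43% of the way to its product bond order, and C2-F6 has covered 51% of the way to its product bond order. On average the two forming and breaking bonds stand at 47% of their change in bond order. The blind forecast that the transition state would be central holds: the transition state is central.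

Charge is my next question. On the nitrogen I set -0.24 e on N1 at the reactant end of the path beside -0.10 e on N1 at the transition state. On the methyl carbon I set -0.08 e on C2 at the reactant end of the path beside -0.14 e on C2 at the transition state. On the fluorine I set -0.38 e on F6 at the reactant end of the path beside -0.70 e on F6 at the transition state. Per molecule, partner A has given up 0.33 e of charge at the transition state, and partner B has taken up 0.33 e of charge at the transition state.

Orbitals are the next stop. The gap from the HOMO of partner B to the LUMO of partner A at B3LYP-D3(BJ)/ma-def2-SVP (with p functions on hydrogen), 8.8 eV, is larger than the gap from the HOMO of partner A to the LUMO of partner B at B3LYP-D3(BJ)/ma-def2-SVP (with p functions on hydrogen), 6.4 eV.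

I have kept the energies for the end. Barriers are counted from the complex of the two partners; the geometries were optimised in that medium too; unless something else is named they are given in electronic energy, in a conductor-like polarizable continuum model of acetonitrile, at ωB97M-V/def2-TZVP//B3LYP-D3(BJ)/ma-def2-SVP (with p functions on hydrogen). How many stages does the path have? The path runs in one stage.

I split the climb into its parts. The 0.5 kcal/mol of electronic energy to distort partner A, the 31.1 kcal/mol of electronic energy to distort partner B and the electronic interaction energy of -17.0 kcal/mol between them add up to the barrier of 14.6 kcal/mol in electronic energy above the separated molecules at B3LYP-D3(BJ)/ma-def2-SVP (with p functions on hydrogen) in a conductor-like polarizable continuum model of acetonitrile. Beside that I set a barrier in electronic energy above the complex of the two partners at B3LYP-D3(BJ)/ma-def2-SVP (with p functions on hydrogen) in a conductor-like polarizable continuum model of acetonitrile that comes to 17.0 kcal/mol. One caution: in a basis of this size each partner borrows the other's basis functions once the two are close, which lowers the complex and the transition state by a few kcal/mol against the separated molecules (basis-set superposition).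

The medium comes next. Going from the gas phase to a conductor-like polarizable continuum model of acetonitrile at B3LYP-D3(BJ)/ma-def2-SVP (with p functions on hydrogen), both on the geometries optimised in a conductor-like polarizable continuum model of acetonitrile, in electronic energy, lowers the barrier, counted from the separated molecules, by 13.4 kcal/mol.

Then the two ends of the path. Between them I note a 1.5 kcal/mol reaction energy in electronic energy between the minima at the two ends of the path at ωB97M-V/def2-TZVP//B3LYP-D3(BJ)/ma-def2-SVP (with p functions on hydrogen) in a conductor-like polarizable continuum model of acetonitrile.

One barrier remains. I arrive at a barrier in electronic energy above the complex of the two partners at ωB97M-V/def2-TZVP//B3LYP-D3(BJ)/ma-def2-SVP (with p functions on hydrogen) in a conductor-like polarizable continuum model of acetonitrile that comes to 22.2 kcal/mol. The blind forecast of 29.0 kcal/mol for the barrier in electronic energy above the complex of the two partners at ωB97M-V/def2-TZVP//B3LYP-D3(BJ)/ma-def2-SVP (with p functions on hydrogen) in a conductor-like polarizable continuum model of acetonitrile came out 6.8 kcal/mol too high. The def2-TZVP basis has no diffuse functions, and so puts the fluoride ion too high in energy. B3LYP-D3(BJ)/ma-def2-SVP has them, and is the better guide here: it gives this step an electronic reaction energy of -8.3 kcal/mol between the two ends of the path, which is downhill, not uphill.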